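`C[Si:9](C)(C)[C:2](c1cccc(C#N)c1)=[O:6]>>C[Si:9](C)(C)[O:6][C:2]c1cccc(C#N)c1`

`COc1ccccc1[C:2](=[O:6])[Si:9](C)(C)C>>COc1ccccc1[C:2][O:6][Si:9](C)(C)C`

The two reactions shown share their class: either one, taken from left to right as drawn, is a 1,2-shift of silicon from carbon to oxygen in an acylsilane.

Both reactions have the same three methyl groups on silicon Si9 and the same reacting pair, carbon C2 and oxygen O6. On the left-hand side of each reaction stands the acylsilane: C2 carries Si9 and an aryl ring and is double-bonded to O6, which has no other partner. On the right-hand side, O6 bridges Si9 and C2, and C2 has two neighbours, O6 and the aryl ring. The right-hand side has one bond that the left-hand side has not, Si9-O6. Si9-C2 is gone, and C2-O6 drops to a single bond. The one group changed is the aryl ring on C2. The 3-cyanophenyl member has a cyano group on that ring, with one ring carbon between the carbon bearing it and the carbon bonded to C2. The 2-methoxyphenyl member has a methoxy group on the ring carbon next to the carbon bonded to C2. On both sides of both reactions the changed group sits directly on C2, an atom whose bonds change, and its cyano or methoxy substituent stands further off, on the ring.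

The four reaction energies are computed at B3LYP-D3(BJ)/def2-SVP for the gas phase; reaction energies are ranked with their signs, the more negative being the lower, and not ranked at 1.0 kcal/mol or less apart; either member's reaction energy is a difference between the reactant and the product, each at its lowest located minimum: right-hand side less left-hand side; structures are not part of the comparison: reactants and products are those of B3LYP-D3(BJ)/def2-SVP, and so are the harmonic frequencies; each free energy is that of ideal gases at 1 atm and 298.15 K.

In electronic energy the reaction energy of the 3-cyanophenyl member is 28.0 kcal/mol and that of the 2-methoxyphenyl member 30.0 kcal/mol; the two differ by 2.0 kcal/mol, with the 3-cyanophenyl member the lower.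

In free energy the 3-cyanophenyl member shows a reaction energy of 26.9 kcal/mol, the 2-methoxyphenyl member one of 28.2 kcal/mol; the two differ by 1.3 kcal/mol, with the 3-cyanophenyl member the lower.

Run the 2-methoxyphenyl member's reaction forwards and the 3-cyanophenyl member's backwards, on paper: the energy of that exchange is the 2-methoxyphenyl member's reaction energy less the 3-cyanophenyl member's.

The shifts from electronic energy to free energy are -1.1 kcal/mol (the 3-cyanophenyl member) and -1.8 kcal/mol (the 2-methoxyphenyl member); the difference was +2.0 kcal/mol and becomes +1.3 kcal/mol: a change of 0.7 kcal/mol.

For 98 pairs from 80 reactions of the class, a pair's difference changes by a median of 0.4 kcal/mol, against 0.8 kcal/mol for a reaction energy alone, both as sizes; in eight pairs out of ten the change is 0.6 kcal/mol or less; ranking is possible in electronic energy for 47 pairs: in free energy the ranking comes out the same in 41, opposite in none, too close to call in 6; this pair is part of that count.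

In the case of one more pair from this class, the difference in free energy can be put equal to the one in electronic energy, a rule that is off by 0.6 kcal/mol or less eight times out of ten; the ranking is kept in 41 of 47 ranked pairs; one reaction energy alone shifts by 0.8 kcal/mol in the median, at least double the 0.4 kcal/mol of a difference; the counts compare one setting with the other and give no verdict on the harmonic treatment.

The rule, applied to this pair, misses by 0.7 kcal/mol, outside the 0.6 kcal/mol allowed; and the 3-cyanophenyl member keeps the lower reaction energy from electronic energy to free energy.

How often such an estimate holds was counted on some computed cases of the class; for further cases it may hold less often.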